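`C/[N+:9]([CH2-:6])=[CH:8]/C#N.C/[CH:2]=[CH:3]/C#N>>C[N:9]1[CH2:6][C@H:2](C)[C@@H:3](C#N)[C@H:8]1C#N`

`C/[N+:9]([CH2-:6])=[CH:8]/C#N.C/[CH:2]=[CH:3]/[N+](=O)[O-]>>C[N:9]1[CH2:6][C@@H:2](C)[C@H:3]([N+](=O)[O-])[C@@H:8]1C#N`

The two reactions shown share their class: either one, taken from left to right as drawn, is a 1,3-dipolar cycloaddition of an azomethine ylide to an alkene.

The single change between the two structures is the group on C3: the cyano member has a cyano group there, the nitro member a nitro group. On the left-hand side of each reaction stand two molecules. One is the azomethine ylide, the same in both members: N9 bears a methyl group and a formal positive charge, its neighbour C6 is a methylene end with a formal negative charge, and its neighbour C8 carries a cyano group and is joined to N9 by a double bond. The other is the alkene, with a double bond between C2 and C3; C2 bears a methyl group, and C3 bears the group that differs. The right-hand side of each reaction is a single molecule with a saturated five-membered ring of one nitrogen and four carbons. Two bonds form, C8-C3 and C6-C2, and they close this ring. C3-C2 drops to a single bond, and the double bond of the ylide is a single bond on the right-hand side. The formal charges on N9 and C6 are gone. The group that differs stands directly on C3, an atom whose bonds change: on the left-hand side on an alkene carbon, on the right-hand side on a ring carbon between C2 and C8.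

For both members the reaction energy is taken between the separate, relaxed molecules of the two sides, right-hand side less left-hand side; what is compared throughout is the electronic reaction energy at B3LYP-D3(BJ)/def2-SVP; structures are not part of the comparison: reactants and products are the gas-phase ones in both media; a difference of 1.0 kcal/mol or less is too close to call; above that, the lower reaction energy is the more negative or less positive one.

In the gas phase, -51.7 kcal/mol is computed as the reaction energy of the cyano member, -54.4 kcal/mol as that of the nitro member; the two differ by 2.7 kcal/mol, with the nitro member the lower.

For the reaction energy in a conductor-like polarizable continuum model of acetonitrile the calculation returns -46.2 kcal/mol for the cyano member and -48.1 kcal/mol for the nitro member: the nitro member is lower in reaction energy by 1.9 kcal/mol.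

The difference, the nitro member's reaction energy less the cyano member's, is what a formal exchange would cost or give: the nitro member's reaction forwards together with the cyano member's backwards.

The shifts from the gas phase to the conductor-like model of acetonitrile are +5.5 kcal/mol (the cyano member) and +6.3 kcal/mol (the nitro member); that takes the difference from -2.7 kcal/mol to -1.9 kcal/mol: a change of 0.8 kcal/mol.

From 354 reactions of this class 381 pairs were formed and counted: the median shift of a reaction energy is 4.3 kcal/mol in size, the median change of a difference 0.5 kcal/mol; eight in ten differences change by 1.0 kcal/mol or less; ranking is possible in the gas phase for 298 pairs: in the conductor-like model of acetonitrile the ranking comes out the same in 280, opposite in none, too close to call in 18; that count includes this pair.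

For one more pair from the class, take the difference as it stands in the gas phase and use that value in the conductor-like model of acetonitrile: eight pairs out of ten stay within 1.0 kcal/mol; the ranking is kept in 280 of 298 ranked pairs; for a single reaction energy the median shift is 4.3 kcal/mol, two times the difference's 0.5 kcal/mol or more; agreement between the two settings is counted; the accuracy of the continuum model is a separate matter.

The rule, applied to this pair, misses by 0.8 kcal/mol, within the 1.0 kcal/mol allowed; the nitro member stays the lower member, in the gas phase and in the conductor-like model of acetonitrile.

How often such an estimate holds was counted on some computed cases of the class; for further cases it may hold less often.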